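In `CCOC(=O)N1C[C:5](=[O+:7][O-:9])C1>>CCOC(=O)N1C[C:5]2(C1)[O:7][O:9]2`, the one bond to be made is C5-O9, and none has to be broken.

The step drawn here, read from left to right, is a closure of a carbonyl oxide to a dioxirane.

The reactant on the left is built on an azetidine, a four-membered ring of one nitrogen and three carbons. The nitrogen carries an ethoxycarbonyl group, giving an ethyl carbamate. Two methylene groups link this nitrogen to C5, which bears no hydrogen. C5 is double-bonded to O7, which has a formal positive charge. O7 is singly bonded to O9, a terminal oxygen with a formal negative charge. The product on the right is a spiro compound: C5, O7 and O9 make up a three-membered dioxirane ring, and C5 is the atom it shares with the azetidine ring. The new C5-O9 bond links the terminal oxygen directly to the carbon. C5-O7 drops to a single bond. In the product, C5 has four single bonds, to two methylene carbons, O7 and O9, and each oxygen has two bonds. Both formal charges are gone, and the product is drawn as a neutral molecule.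

By reaction energy is meant the difference between the reactant and the product, each at its lowest located minimum; electronic energies in the gas phase are used throughout; the geometries come from B3LYP-D3(BJ)/def2-SVP and stay the same at both levels.

For this step the calculation gives a reaction energy of -24.9 kcal/mol at B3LYP-D3(BJ)/def2-SVP and of -22.6 kcal/mol at B3LYP-D3(BJ)/def2-TZVP: the reaction energy shifts by +2.3 kcal/mol.

In this class, with 32 steps counted, the same change of level shifts the reaction energy by +2.0 kcal/mol in the median, by +1.1 kcal/mol to +2.6 kcal/mol in eight of ten; this step is among those counted and lies inside that span.

Given a further step of the class, the reaction energy at B3LYP-D3(BJ)/def2-TZVP is estimated as the one at B3LYP-D3(BJ)/def2-SVP plus 2.0 kcal/mol, with a margin of 0.9 kcal/mol, that span's farthest reach from its median; the margin tells how well the one level can stand in for the other in this class, not how accurate either is.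

For this step the rule yields -24.9 kcal/mol plus 2.0 kcal/mol, that is -22.9 kcal/mol; at B3LYP-D3(BJ)/def2-TZVP the calculation gives -22.6 kcal/mol, a gap of 0.3 kcal/mol, inside the margin; the rule aside, 2.3 kcal/mol separates the value at B3LYP-D3(BJ)/def2-SVP from the value at B3LYP-D3(BJ)/def2-TZVP.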